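Start with what sits on the reacting atoms in `O=[C:9]=[CH:3]F.C1CO[CH:1]=[CH:4]C1>>O=[C:9]1[C@H:3](F)[C@H:4]2CCCO[C@@H:1]12`. As drawn, from left to right, this step is a [2+2] cycloaddition of a ketene with an alkene to a cyclobutanone.

The ketene is fluoroketene. Its two reacting carbons are joined by a double bond. C9 is the central carbon: it bears no hydrogen and carries the oxygen through a second double bond. C3 is the end carbon, and it carries one fluorine and one hydrogen. The alkene is a dihydropyran, a six-membered ring of five carbons and one oxygen with one carbon-carbon double bond in it. C1 and C4 are the two ends of that double bond. C1 carries one hydrogen and is bonded directly to the ring oxygen. C4 carries one hydrogen and is bonded to a methylene group. Two further methylene groups run on from that one to the oxygen and complete the ring.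

Two bonds form, each joining a carbon of the ketene to a carbon of the alkene. C3-C4 forms between the fluorine-bearing end of the ketene and the alkene carbon next to the methylene group. C9-C1 forms between the central ketene carbon and the alkene carbon next to the ring oxygen. C3-C9 drops to a single bond, and C1-C4 drops to a single bond. No hydrogen moves and no atom leaves.

New in the product is a four-membered ring of C1, C4, C3 and C9, fused to the six-membered ring along C1-C4. C9 keeps its oxygen as a ketone, and the drawing fixes the configuration at C1, C3 and C4.

Geometries from B3LYP-D3(BJ)/def2-SVP; on them electronic energies in the gas phase, barriers from the separated molecules. 19.4 kcal/mol at B3LYP/def2-SVP, 13.3 kcal/mol at B3LYP-D3(BJ)/def2-SVP: this step's barrier moves by -6.1 kcal/mol between the two. In its class, 86 steps computed alike, the same change comes to -6.1 kcal/mol in the median and to between -7.0 kcal/mol and -5.3 kcal/mol in eight of ten: this step lies inside that span. For a next step of this class computed alike: add the class's median to the barrier at B3LYP/def2-SVP and allow for 0.9 kcal/mol: so near the sum came to the barrier at B3LYP-D3(BJ)/def2-SVP in eight of ten or more of these steps. For this step too the sum came within the allowance: 13.3 kcal/mol, 0.0 kcal/mol from its barrier at B3LYP-D3(BJ)/def2-SVP.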